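Look first at what you have on the board: `c12c(NC([C@@]23N(C)C[C@H](c2c(cccc2)[O-:4])[C@@]23CC(N(C)C2=O)=O)=O)cccc1.C=C[CH2:7][Br:1]>>c12[C@@]3([C@@]4(CC(N(C)C4=O)=O)[C@@H](c4ccccc4[O:4][CH2:7]C=C)CN3C)C(=O)Nc1cccc2.[Br-:1]`. What sits on the reacting atoms? O4 bears the negative charge and is bonded to a benzene ring. C7 is a methylene carbon with Br1 on one side and a vinyl group on the other. The benzene ring has one further substituent, a five-membered ring with one nitrogen in it, and that ring shares a spiro carbon with each of two further five-membered rings.

Which bonds change? O4-C7 forms and C7-Br1 breaks. The drawing shows a substitution of halide by an aryloxide. Now you have three open questions. How large is the barrier? In which kind of energy do you quote it? From what do you count it?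

Keep one convention in mind: barriers start from the separated molecules, in gas-phase electronic energy, save where noted. The source of the energies and coordinates is the neural network potential OrbMol v2. How high, then? The saddle point carries a 3.0 kcal/mol barrier, in electronic energy, above the separated molecules. The barrier rests on a single starting conformer.

Now go from the bare electronic energy to free energy. What does the treatment of low modes after Grimme do? It places each vibration between an oscillator and a free rotor, the softer the vibration the closer to the rotor. In free energy (1 atm, 298 K, Grimme's treatment of low modes), the barrier from the isolated molecules lies 14.1 kcal/mol higher than in electronic energy. You can now quote a 17.1 kcal/mol barrier, in free energy, above the separate molecules.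

Next, the zero of the count. For two partners you can count from the separated molecules or from the pair in contact. What does the second choice give? The computation gives a 14.7 kcal/mol barrier, in electronic energy, above the partners' complex. From the partners' complex the electronic barrier is 11.7 kcal/mol higher than from the separate molecules. And in free energy? With the same zero, you get a 15.6 kcal/mol barrier, in free energy, above the complex of the two partners. The potential stands in for ωB97M-V/def2-TZVPD.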